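Question: for the ring closure between `CC(=O)[N-:1][N+:8](C)=[CH2:6]` and `c1csc([C:2]#[CH:9])c1`, how far does the computed barrier differ from one level of theory to another when the structures are kept as they were found?

Answer. The bonds come before any energy. C6-C2 forms, joining the methylene end of the open-chain partner to the alkyne carbon that bears the thiophene ring. N1-C9 forms, joining the nitrogen that carries the acetyl group and the formal negative charge to the terminal alkyne carbon. C6-N8 drops to a single bond, and with it the formal positive charge drawn on N8 is gone. C2-C9 is drawn triple in the alkyne and double in the product. No bond is broken outright. N1, N8 and C6 already stand in a row in one molecule, C2 and C9 are neighbours in the other, so the two new bonds close a ring of five atoms, and the product is `CC(=O)N1C=C(c2cccs2)CN1C`.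

The structures tell which bonds change; they are silent on the height of the saddle point. As for the convention, the level is B3LYP-D3(BJ)/def2-SVP in the gas phase and the energies are given in electronic energy, unless something else is named; a barrier is counted from the separated molecules. The saddle point and the minima on both sides were optimised at that level, and every other level is a single point on those structures. What does each of the other levels do to the barrier, and what barrier does each of them give?

The shifts are taken with the geometry's own functional in the other basis set, then the second functional in its two basis sets, then the two remaining levels. To begin, set against B3LYP-D3(BJ)/def2-SVP, B3LYP-D3(BJ)/def2-TZVP//B3LYP-D3(BJ)/def2-SVP raises the barrier, counted from the separated molecules, by 3.9 kcal/mol, both in electronic energy in the gas phase. Next, set against B3LYP-D3(BJ)/def2-SVP, M06-2X/6-311+G(d,p)//B3LYP-D3(BJ)/def2-SVP raises the barrier, counted from the separated molecules, by 4.5 kcal/mol, both in electronic energy in the gas phase. With the same functional in the other basis set, set against B3LYP-D3(BJ)/def2-SVP, M06-2X/def2-TZVP//B3LYP-D3(BJ)/def2-SVP raises the barrier, counted from the separated molecules, by 6.1 kcal/mol, both in electronic energy in the gas phase. Then, set against B3LYP-D3(BJ)/def2-SVP, ωB97M-V/def2-TZVP//B3LYP-D3(BJ)/def2-SVP raises the barrier, counted from the separated molecules, by 5.4 kcal/mol, both in electronic energy in the gas phase. To close the series, set against B3LYP-D3(BJ)/def2-SVP, ωB97X-D/def2-SVP//B3LYP-D3(BJ)/def2-SVP raises the barrier, counted from the separated molecules, by 3.0 kcal/mol, both in electronic energy in the gas phase.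

Now the barriers themselves. At the geometry's own level the calculation finds a barrier of 7.5 kcal/mol in electronic energy above the separated molecules at B3LYP-D3(BJ)/def2-SVP in the gas phase. The single points take the order used for the shifts. The opening entry is a barrier of 11.4 kcal/mol in electronic energy above the separated molecules at B3LYP-D3(BJ)/def2-TZVP//B3LYP-D3(BJ)/def2-SVP in the gas phase. Then comes a barrier of 12.1 kcal/mol in electronic energy above the separated molecules at M06-2X/6-311+G(d,p)//B3LYP-D3(BJ)/def2-SVP in the gas phase. The same structures yield a barrier of 13.6 kcal/mol in electronic energy above the separated molecules at M06-2X/def2-TZVP//B3LYP-D3(BJ)/def2-SVP in the gas phase. Beside these stands a barrier of 13.0 kcal/mol in electronic energy above the separated molecules at ωB97M-V/def2-TZVP//B3LYP-D3(BJ)/def2-SVP in the gas phase. The series of barriers closes with a barrier of 10.6 kcal/mol in electronic energy above the separated molecules at ωB97X-D/def2-SVP//B3LYP-D3(BJ)/def2-SVP in the gas phase.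

What of the energy set free once the ring is closed? For the geometry's own level the computed answer is a reaction energy in electronic energy between the separate, relaxed molecules of the two sides at B3LYP-D3(BJ)/def2-SVP in the gas phase that comes to -66.6 kcal/mol. With the other basis set there is a reaction energy in electronic energy between the separate, relaxed molecules of the two sides at B3LYP-D3(BJ)/def2-TZVP//B3LYP-D3(BJ)/def2-SVP in the gas phase that comes to -58.4 kcal/mol. The second functional has a reaction energy in electronic energy between the separate, relaxed molecules of the two sides at M06-2X/6-311+G(d,p)//B3LYP-D3(BJ)/def2-SVP in the gas phase that comes to -63.5 kcal/mol. Its other basis set brings a reaction energy in electronic energy between the separate, relaxed molecules of the two sides at M06-2X/def2-TZVP//B3LYP-D3(BJ)/def2-SVP in the gas phase that comes to -62.1 kcal/mol. Then there is a reaction energy in electronic energy between the separate, relaxed molecules of the two sides at ωB97M-V/def2-TZVP//B3LYP-D3(BJ)/def2-SVP in the gas phase that comes to -64.6 kcal/mol. The remaining single point returns a reaction energy in electronic energy between the separate, relaxed molecules of the two sides at ωB97X-D/def2-SVP//B3LYP-D3(BJ)/def2-SVP in the gas phase that comes to -72.9 kcal/mol.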